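`N#CC[C:9]#[N+:6][S-:2].C1CC[C:7](=[O:8])C1`

The bonds to be made and broken are found by following the labels C9, N6, S2, C7 and O8 through `N#CC[C:9]#[N+:6][S-:2].C1CC[C:7](=[O:8])C1>>N#CC[C:9]1=[N:6][S:2][O:8][C:7]12CCCC2`. As drawn, from left to right, this step is a 1,3-dipolar cycloaddition of a nitrile sulfide to a carbonyl group. This way round is one of two ways in which these two partners could add; calculation alone does not settle which way such partners take in an experiment.

On the left stand two molecules. The first is the nitrile sulfide: C9 is triple-bonded to N6, N6 carries a positive charge, and S2, bonded to N6, carries a negative charge. C9 also bears a methylene group, and that methylene carries a cyano group. The second molecule is cyclopentanone, a five-membered carbon ring in which C7 is double-bonded to O8. The two other neighbours of C7 are methylene carbons of that ring. On the right stands one molecule with no formal charges, and it contains a new five-membered ring made up of C9, N6, S2, O8 and C7. Two bonds are new: C9-C7 joins the two carbons, and S2-O8 joins sulfur to oxygen. No pair of atoms comes apart. C9-N6 is triple on the left and double on the right, and C7-O8 drops to a single bond. C7 belongs to two rings in the product, the new ring and the carbon ring of the ketone, and it bears no hydrogen.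

The geometries come from B3LYP-D3(BJ)/def2-SVP and stay the same at both levels; a reaction energy is the difference between the separate, relaxed molecules of the two sides; all energies are electronic energies in the gas phase. The reaction energy of this step is -18.5 kcal/mol at B3LYP-D3(BJ)/def2-SVP, -19.0 kcal/mol at B3LYP-D3(BJ)/def2-TZVP; that is a shift of -0.5 kcal/mol. For this class (63 counted steps), the median shift is +2.9 kcal/mol, with eight of ten between +2.2 kcal/mol and +3.5 kcal/mol; this step is not among those counted; it lies under that span. Given a further step of the class, the reaction energy at B3LYP-D3(BJ)/def2-TZVP is estimated as the one at B3LYP-D3(BJ)/def2-SVP plus 2.9 kcal/mol, allowing 0.7 kcal/mol (how far that span reaches from its median); what the margin covers is the shift's spread among the counted steps, not the error of either level. On this step: -18.5 kcal/mol plus 2.9 kcal/mol gives -15.6 kcal/mol; the value computed at B3LYP-D3(BJ)/def2-TZVP is -19.0 kcal/mol; the two values lie 3.4 kcal/mol apart, outside the margin. With the geometries unchanged, a better level, ωB97M-V/def2-TZVP, gives this step a reaction energy of -29.8 kcal/mol.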